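I start with what is drawn. The first partner is `C=C([CH:3]=[O:4])N(C)N`. Its aldehyde carbon C3 is double-bonded to O4 and carries one hydrogen. C3 sits on a vinyl carbon. That vinyl carbon bears a terminal methylene group on one side and a nitrogen on the other. The nitrogen holds a methyl group and an amino group. The second partner is `[H][H]`, atoms Ha and Hb, nothing else.

Now the product, `C=C([CH2:3][OH:4])N(C)N`. I compare atom by atom. C3-Hb forms. O4-Ha forms. Ha-Hb breaks. C3-O4 drops to a single bond. The rest of the skeleton is drawn the same on both sides. The reacting atoms C3, O4, Ha and Hb form a ring of four atoms at the transition state.

What would one expect from this alone? The forecaster reasoned that a four-centre addition of an unpolarised hydrogen molecule should cost a great deal of energy. It reasoned that the nitrogen donor on the vinyl carbon would make C3 a poorer taker of hydride, while it thought the oxygen would become a better taker of the proton, a premise that is probably mistaken, since this nitrogen donates towards the terminal methylene group rather than into the carbonyl. The forecaster judged that these two supposed effects would roughly cancel. It also argued that the conjugation given up in the product should push the barrier up a little beyond that of a plain aldehyde. The forecaster pictured the hydrogen molecule stretching as the weakest link, so that Ha-Hb would change before C3-Hb. The forecaster concluded that the transition state would be central. It expected a single saddle with no hidden intermediate.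

Now I walk the path. Two conventions come before any number. For the energies, unless something else is named, an energy here is an electronic energy at B3LYP-D3(BJ)/def2-SVP in the gas phase, and a barrier is counted from the complex of the two partners. For the bonds, by bond order is meant the Wiberg bond order in the IAO basis.

I look at the reactant end, at the distances from the two hydrogens to C3 and O4. In the calculation, at 4% of the stretch of the path in which the bonds change the electronic energy at B3LYP-D3(BJ)/def2-SVP in the gas phase is 32.0 kcal/mol above the complex of the two partners, with C3-Hb at 1.95 Å (bond order 0.03), O4-Ha at 2.01 Å (0.00), Ha-Hb at 0.77 Å (0.86).

Next question: where is the top, and how high? The calculation places a barrier of 72.7 kcal/mol in electronic energy above the complex of the two partners at B3LYP-D3(BJ)/def2-SVP in the gas phase. On the same geometry, the second method yields a barrier of 71.3 kcal/mol in electronic energy above the complex of the two partners at ωB97M-V/def2-TZVP//B3LYP-D3(BJ)/def2-SVP in the gas phase. On the height, the blind forecast of 78.0 kcal/mol for the barrier in electronic energy above the complex of the two partners at B3LYP-D3(BJ)/def2-SVP in the gas phase came out 5.3 kcal/mol too high. The transition state comes at 58% of the stretch of the path in which the bonds change. Regarding its position, the blind forecast that the transition state would be central holds: judged by how far the bond changes have come, the transition state is central.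

What about the sequence of the bond changes? The forecast that Ha-Hb would change before C3-Hb along the path has the bond orders leaning in its favour: they put Ha-Hb ahead, though the lead is not large enough on every measure for a firm call.

Then I move to the product side and look at the same three contacts again. There, at 89% of the stretch of the path in which the bonds change the electronic energy at B3LYP-D3(BJ)/def2-SVP in the gas phase is 36.1 kcal/mol above the complex of the two partners, with C3-Hb at 1.24 Å (bond order 0.85), O4-Ha at 1.09 Å (0.67), Ha-Hb at 1.35 Å (0.02).

One thing is left, the shape of the path as a whole: the blind forecast that the path would run in one stage holds: the path runs in one stage.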